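On seeing the structures, the forecaster thought that this step should be hard. The reactant `[H]/N=[c:9]1/[n:3][cH:4][nH][n:8]1C` is a five-membered ring with an exocyclic imine on C9 and a methyl group on N8. The product `C[N:8]1N[CH:4]1[N:3]=[C:9]=N` is a three-membered ring made of N8, C4 and the nitrogen that carries the hydrogen, with a chain through N3 and C9 hanging from C4. To get from one to the other, N8-C9 breaks and N8-C4 forms.

What did the forecaster make of the energy? It reasoned that the reactant would give up the delocalisation of its ring and imine. It thought that the small ring of the product would be costly as well, and that the chain on C4 would not be conjugated with it. The forecaster assumed that the methyl group would do nothing beyond some donation. It pictured N8 bridging C9 and C4 on its way across, with a lone pair that would point properly at neither carbon. The forecaster concluded that the saddle point should lie high.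

What look did it give the transition state? The forecaster judged the product to be the less stable end, so it expected a late saddle point. The new bond should then already be a stretched single bond, and the old bond should be stretched further while keeping some interaction.

Now the geometry of the saddle point, where the reacting atoms N8, C4, N3 and C9 form a ring of four atoms. The optimised structure has an N8-C4 distance of 1.63 Å at the transition state, to be set beside an N8-C4 distance of 1.43 Å at the product end of the path. The blind forecast of 1.72 Å for N8-C4 at the transition state was 0.09 Å too long, which counts as a hit.

The other contact of N8 is the one to C9. The bond starts from an N8-C9 distance of 1.43 Å at the reactant end of the path, and at the top of the path the calculation finds an N8-C9 distance of 1.62 Å at the transition state. On this distance, the forecast of 2.05 Å for N8-C9 was 0.43 Å too long.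

How does the molecule move at that point? The saddle point has a single imaginary frequency of 491i cm-1. In that motion N8-C4 makes up 78% of the stretching of the two forming and breaking bonds in the imaginary mode.

How far have the bonds come? A word on the measures is needed here: the charges are IAO charges and the bond orders are of Wiberg's kind, in the IAO basis. By these measures N8-C4 has made 65% of its change in bond order at the transition state, while N8-C9 has made 31% of its change in bond order. The two ring bonds beside them stand at intermediate values, with C4-N3 with a bond order of 1.25 and C9-N3 with a bond order of 1.29. Over the two bonds of N8, on average the two forming and breaking bonds stand at 48% of their change in bond order. As to where that places the saddle point, the blind forecast that the transition state would be late does not hold: this is a central transition state.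

How high does all this lie? The convention comes before the values: energies are given in electronic energy at B3LYP-D3(BJ)/def2-SVP in the gas phase, unless something else is named, and a barrier is counted from the minimum at the reactant end of the path. Between its two ends the path has a reaction energy of 37.4 kcal/mol in electronic energy between the minima at the two ends of the path at B3LYP-D3(BJ)/def2-SVP in the gas phase. Single points on the same structures yield a barrier in electronic energy above the minimum at the reactant end of the path at M06-2X/def2-TZVP//B3LYP-D3(BJ)/def2-SVP in the gas phase that comes to 80.3 kcal/mol. A second functional returns a barrier in electronic energy above the minimum at the reactant end of the path at ωB97M-V/def2-TZVP//B3LYP-D3(BJ)/def2-SVP in the gas phase that comes to 80.5 kcal/mol. With the method of the geometries themselves, the climb to the saddle point is a barrier in electronic energy above the minimum at the reactant end of the path at B3LYP-D3(BJ)/def2-SVP in the gas phase that comes to 84.2 kcal/mol. The blind forecast of 56.0 kcal/mol for the barrier in electronic energy above the minimum at the reactant end of the path at B3LYP-D3(BJ)/def2-SVP in the gas phase was 28.2 kcal/mol too low.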